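How far can one get on this step from the structures alone: `O=c1o[cH:9][cH:2][cH:5][cH:3]1.COC(=O)[C:1](Cl)=[CH2:7]>>COC(=O)[C@@:1]1(Cl)[C@H:3]2C(=O)O[C@H:9]([CH:2]=[CH:5]2)[CH2:7]1`?

On seeing these structures, the forecaster thought that the pyrone ring would act as the four-carbon diene through C9, C2, C5 and C3, and that the double bond C1-C7 would be the two-carbon partner. Before we follow that thought, let us name what is on the page. The step drawn here, read from left to right, is a Diels-Alder reaction of a 2-pyrone with an alkene. Partner A is `O=c1[cH:3][cH:5][cH:2][cH:9]o1`, which bears C2, C3, C5 and C9, and partner B is `[CH2:7]=[C:1](Cl)C(=O)OC`, which bears C1 and C7.

Look at partner A: its six-membered ring holds one ring oxygen, C9 stands next to that oxygen, and C3 stands next to the ring carbonyl carbon. Partner B carries the chlorine and the ester group on C1, while C7 is a bare methylene end. Two bonds form, C3-C1 and C9-C7, and they close a bridged bicyclic lactone. C1-C7 drops to a single bond, and C5-C2 rises to a double bond.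

Now back to the reasoning. The forecaster reasoned that the ring would have to give up some delocalization, so the barrier should be higher than for an ordinary diene with the same partner. It reasoned that the ester group should activate the alkene and that the chlorine should polarize it further. That would make C7 the most electron-poor end. The forecaster mistakenly thought that the ring oxygen should push electron density onto C9, which would make C9 the richer end and C3 the poorer one; in fact that oxygen makes the far end, C3, the richer one. The forecaster expected C9 and C7 to pair up well ahead of C3 and C1, so C9-C7 should be fairly short and C3-C1 long. It argued that C3-C1 should stretch further out because it brings two substituted carbons together. It thought that the s-trans ester group would give C7 slightly poorer activation, which would add a little to the barrier. Its barrier estimate would rest on a deactivated ring meeting a moderately activated partner. The forecaster concluded that its two lengths would make the transition state central. That would mean a structure neither like the reactants nor like the product.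

Now let us open the calculation and take the geometry of the saddle point. The optimised structure has C3-C1 measuring 2.51 Å at the transition state. The forecast of 2.55 Å for C3-C1 turned out 0.04 Å too long, which counts as a hit. Its companion contact sits at C9-C7 measuring 1.97 Å. The forecast of 2.15 Å for C9-C7 turned out 0.18 Å too long. For scale, the path ends with C3-C1 measuring 1.57 Å at the product end of the path and C9-C7 measuring 1.54 Å.

You may now ask how far each bond has come, so we need a measure. On that question, bond orders are Wiberg bond orders in the IAO basis and charges are IAO charges, at B3LYP-D3(BJ)/def2-SVP. The two forming bonds stand at a C3-C1 bond order of 0.25 at the transition state and a C9-C7 bond order of 0.51. C3-C1 has covered 27% of the way to its product bond order, and C9-C7 has covered 52% of the way to its product bond order. The two forming bonds have made 39% of their change in bond order on average. The blind forecast that the transition state would be central does not hold: this is an early transition state.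

Is there an intermediate on the way? The path runs in one stage. The sequence of the two bonds is the next thing to settle. Along the path C9-C7 changes before C3-C1. C9-C7 is further along than C3-C1 at the transition state, and the structure carries a synchronicity of 0.68 at the transition state. Inside the alkene and the ring, the saddle point has a C1-C7 bond order of 1.39 at the transition state, a C5-C2 bond order of 1.48 and a C2-C9 bond order of 1.28.

Now the energies. The setting, unless another is named: electronic energy, ωB97M-V/def2-TZVP//B3LYP-D3(BJ)/def2-SVP, the gas phase, with a barrier measured from the separated molecules. Where does the step end? Between its two sides the calculation puts a -29.7 kcal/mol reaction energy at ωB97M-V/def2-TZVP//B3LYP-D3(BJ)/def2-SVP in the gas phase, in electronic energy, between the separate, relaxed molecules of the two sides.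

What goes into the climb to the saddle point? Each partner has to be distorted into its transition-state shape, and the two distorted partners then interact. The 22.8 kcal/mol of electronic energy to distort partner A, the 13.3 kcal/mol of electronic energy to distort partner B and the electronic interaction energy of -23.4 kcal/mol between them add up to the barrier of 12.7 kcal/mol in electronic energy above the separated molecules at B3LYP-D3(BJ)/def2-SVP in the gas phase.

The climb itself comes out as a barrier of 18.9 kcal/mol at ωB97M-V/def2-TZVP//B3LYP-D3(BJ)/def2-SVP in the gas phase, in electronic energy, above the separated molecules. The blind forecast of 22.0 kcal/mol for the barrier in electronic energy above the separated molecules at ωB97M-V/def2-TZVP//B3LYP-D3(BJ)/def2-SVP in the gas phase turned out 3.1 kcal/mol too high.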